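Let us start where the forecaster started. It could see the drawn structures, the bonds that change, the level, the medium and what was asked, and it could see no number of the calculation. We write the same step on the board: `C[S@:5](=[O:8])[C:6]1([CH2:3]C#N)CCCCC1>>C[S:5][OH:8].N#C[CH:3]=[C:6]1CCCCC1`.

The step drawn here, read from left to right, is a sulfoxide syn elimination.

Let us read the drawing slowly. On the left, S5 carries a methyl group and O8, and it is bonded to C6, a ring carbon. C6 also carries C3, and C3 bears the cyano group and H3. On the right, the former H3 is bonded to O8, S5 is no longer bonded to C6, and C3 and C6 share a double bond. H3-O8 forms, H3-C3 breaks and C6-S5 breaks, while C3-C6 rises to a double bond and S5-O8 drops to a single bond.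

Now we follow the forecaster's thinking. The forecaster reasoned that the cyano group on C3 should make H3 unusually acidic, and it reasoned that negative charge building on C3 should spread onto that group. The forecaster judged that the C6-S5 bond should be weak at a fully substituted ring carbon. The forecaster assumed that the cyclic transition state should be tight and ordered, and it thought entropy should offer little help. The forecaster concluded that the two favourable features should lower the barrier relative to a plain sulfoxide. It expected H3 to stand between C3 and O8, with the H3-C3 bond clearly stretched. It expected the C6-S5 bond to be lengthened appreciably and still unbroken. The forecaster reasoned that both changes should be partly done at the saddle point, and it concluded that the transition state should be central.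

Now we turn to the energies. The setting, unless another is named: free energy (harmonic, 1 M), M06-2X/def2-TZVP//B3LYP-D3(BJ)/def2-SVP, the gas phase, with a barrier measured from the reactant at its lowest located minimum. How high is the climb from the reactant? Keeping the structures of the saddle point and of the minima on both sides as B3LYP-D3(BJ)/def2-SVP gave them, the barrier in free energy (harmonic, 1 M) above the reactant at its lowest located minimum in the gas phase is 14.5 kcal/mol at B3LYP-D3(BJ)/def2-SVP, 17.2 kcal/mol at B3LYP/6-31G(d), 20.5 kcal/mol at M06-2X/6-311+G(d,p), 21.3 kcal/mol at ωB97X-D/6-311+G(d,p) and 24.3 kcal/mol at M06-2X/def2-TZVP. The blind forecast of 27.0 kcal/mol for the barrier in free energy (harmonic, 1 M) above the reactant at its lowest located minimum at M06-2X/def2-TZVP//B3LYP-D3(BJ)/def2-SVP in the gas phase came out 2.7 kcal/mol too high.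

Next we try continuum media on that same climb. At B3LYP-D3(BJ)/def2-SVP, in electronic energy, the SMD (solvation model based on density) continuum model of acetonitrile in place of the gas phase moves the barrier, counted from the reactant at its lowest located minimum, by 0.3 kcal/mol: the two values count as about the same. At B3LYP-D3(BJ)/def2-SVP, in electronic energy, the SMD (solvation model based on density) continuum model of toluene in place of the gas phase moves the barrier, counted from the reactant at its lowest located minimum, by 0.3 kcal/mol: the two values count as about the same. The step as a whole comes with a reaction energy of -1.8 kcal/mol at M06-2X/def2-TZVP//B3LYP-D3(BJ)/def2-SVP in the gas phase, in free energy (harmonic, 1 M), between the separate, relaxed molecules of the two sides.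

What does the path between the two ends look like? The path runs in one stage. Take the bond that H3 gives up, with H3-C3 measuring 1.10 Å at the reactant end of the path and H3-C3 measuring 1.34 Å at the transition state. The forecast of 1.35 Å for H3-C3 came out 0.01 Å too long, which counts as a hit.

The carbon-sulfur bond comes next on the board, with C6-S5 measuring 1.91 Å at the reactant end of the path and C6-S5 measuring 2.39 Å at the transition state. The forecast of 2.30 Å for C6-S5 came out 0.09 Å too short, which counts as a hit.

On the oxygen side we have H3-O8 measuring 1.26 Å and H3-O8 measuring 0.98 Å at the product end of the path. The optimised saddle point also has an angle H3-C3-C6-S5 of 6° at the transition state.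

Lengths alone leave us short of a measure of progress, so we bring in the electronic structure. The bond orders are of Wiberg's kind, in the IAO basis and the charges are IAO charges, at B3LYP-D3(BJ)/def2-SVP. At the saddle point we write down an H3-O8 bond order of 0.42 at the transition state, an H3-C3 bond order of 0.46 and a C6-S5 bond order of 0.44. The link between the two carbons carries a C3-C6 bond order of 1.22. Side by side, the bond order of H3-C3 at the transition state, 0.46, and that of C6-S5, 0.44, are about the same.

The charges on the sulfur and oxygen pair are worth a line each. Sulfur has 1.01 e on S5 at the reactant end of the path and 0.65 e on S5 at the transition state. Oxygen has -0.87 e on O8 at the reactant end of the path and -0.69 e on O8 at the transition state.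

How far has each bond come? In the calculation, H3-O8 stands at 53% of its change in bond order. For the bond being given up, H3-C3 stands at 49% of its change in bond order. On the sulfur side, C6-S5 stands at 44% of its change in bond order. Looking at the hydrogen alone, H3-O8 and H3-C3 are about equally far along at the transition state. Over the whole set, the three forming and breaking bonds have made 49% of their change in bond order on average at the transition state, and the saddle point has a synchronicity of 0.96 at the transition state. The blind forecast that the transition state would be central holds: this is a central transition state.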